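Phenyl member: `c1ccc([CH:2]=[N+:5]=[N-:4])cc1.FC(F)(F)[C:1]#[CH:3]>>FC(F)(F)[C:1]1=[CH:3][N:4]=[N:5][C@@H:2]1c1ccccc1`

4-methoxyphenyl member: `COc1ccc([CH:2]=[N+:5]=[N-:4])cc1.FC(F)(F)[C:1]#[CH:3]>>COc1ccc([C@H:2]2[N:5]=[N:4][CH:3]=[C:1]2C(F)(F)F)cc1`

Each of the two reactions drawn here, read from left to right, is a 1,3-dipolar cycloaddition of a diazo compound to an alkyne.

What stays the same in both reactions: the alkyne partner and all the bond changes at the reacting atoms. The alkyne has three carbons, with the triple bond between C1 and C3; C1 carries the trifluoromethyl group and C3 carries a hydrogen. Each diazo partner has a chain of C2, N5 and N4, with C2 doubly bonded to N5 and N5 doubly bonded to N4. As drawn, N5 has a formal plus charge and N4 a formal minus charge. C2 also holds one hydrogen and the aryl ring.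

For both members, two bonds form: C2-C1 and N4-C3. Worth remembering: no bond breaks outright as drawn. C1-C3 drops to a double bond, and C2-N5 drops to a single bond.

The one group that is changed sits on C2, an atom that takes a new bond. In the phenyl member it is a plain phenyl ring. In the 4-methoxyphenyl member it is the same ring with a methoxy group para to the ring carbon bonded to C2. The ring is attached directly to a reacting atom; the methoxy group is further off, across the ring.

Each product is a neutral five-membered ring running C1, C3, N4, N5, C2, with N4 and N5 joined by a double bond. C2 is the one saturated ring atom, a stereocentre as drawn, holding its hydrogen and its aryl ring, and the trifluoromethyl group stays on C1.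

The geometries come from B3LYP-D3(BJ)/def2-SVP for both levels; the numbers compared are electronic energies in the gas phase; no lower barrier is named where the two lie within 1.0 kcal/mol; for either member a barrier is the height above the separated molecules.

The phenyl member's barrier stands at 6.4 kcal/mol and the 4-methoxyphenyl member's at 5.4 kcal/mol at B3LYP-D3(BJ)/def2-SVP: the two lie 1.0 kcal/mol apart, too close to call.

At B3LYP-D3(BJ)/def2-TZVP the calculation gives 9.9 kcal/mol for the phenyl member and 8.8 kcal/mol for the 4-methoxyphenyl member: the 4-methoxyphenyl member has the lower barrier, by 1.1 kcal/mol.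

The barriers move by +3.5 kcal/mol for the phenyl member and by +3.4 kcal/mol for the 4-methoxyphenyl member between B3LYP-D3(BJ)/def2-SVP and B3LYP-D3(BJ)/def2-TZVP; with its sign, as the 4-methoxyphenyl member's barrier less the phenyl member's, the gap reads -1.0 kcal/mol and then -1.1 kcal/mol: a move of 0.1 kcal/mol.

Taking the counted pairs of the class together, 327 pairs of 313 reactions, the sizes of the moves have these medians: 2.4 kcal/mol for a barrier, 0.4 kcal/mol for a gap; for eight of ten gaps the move is 1.0 kcal/mol or less; the order that is called at B3LYP-D3(BJ)/def2-SVP, in 226 pairs, stands at B3LYP-D3(BJ)/def2-TZVP in 201, is turned round in 1 and is too close to call in 24; the count takes in this pair too.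

As for a further pair of this class, the gap at B3LYP-D3(BJ)/def2-SVP carries over to B3LYP-D3(BJ)/def2-TZVP as it is, within 1.0 kcal/mol in eight cases of ten; the barriers themselves move at least twice as far: 2.4 kcal/mol in the median against 0.4 kcal/mol; how true either level is lies outside these numbers.

This pair's own move of the gap, 0.1 kcal/mol, lies within the 1.0 kcal/mol that covers eight cases of ten; at B3LYP-D3(BJ)/def2-SVP the two are too close to call; at B3LYP-D3(BJ)/def2-TZVP the 4-methoxyphenyl member has the lower barrier.

How often such an estimate holds was counted on some computed cases of the class; for further cases it may hold less often.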